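`CC[C:1](C)=[N+:9]=[N-:4].C1[CH:3]=[CH:2]1`

Start, as you always do, with the bonds. C1-C3 forms and N4-C2 forms. That joins the diazo compound `CC[C:1](C)=[N+:9]=[N-:4]` to cyclopropene, `C1[CH:3]=[CH:2]1`, and gives the bicyclic product `CC[C@:1]1(C)[N:9]=[N:4][C@@H:2]2C[C@H:3]12`.

What else do the drawings show? C1-N9 drops to a single bond, and C3-C2 drops to a single bond as well. C1 carries a methyl and an ethyl group. C2 and C3 are the two alkene carbons of the small ring. At the saddle point the reacting atoms form a ring of five atoms: C1, N9, N4, C2 and C3.

Now you need an energy, and an energy needs a convention. Here the level is B3LYP-D3(BJ)/def2-SVP in the gas phase and the energies are given in electronic energy, unless something else is named; a barrier is counted from the separated molecules. The saddle point and the minima on both sides were optimised at that level, and every other level named below is a single point on those structures.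

How high is the barrier at the geometry's own level? What do the other levels give for the very same structures? By how much does each differ?

For the geometry's own level the answer is a barrier in electronic energy above the separated molecules at B3LYP-D3(BJ)/def2-SVP in the gas phase that comes to 3.0 kcal/mol. With the dispersion term left off you get a barrier in electronic energy above the separated molecules at B3LYP/def2-SVP//B3LYP-D3(BJ)/def2-SVP in the gas phase that comes to 10.1 kcal/mol. Next in line stands a barrier in electronic energy above the separated molecules at M06-2X/6-31G(d)//B3LYP-D3(BJ)/def2-SVP in the gas phase that comes to 4.5 kcal/mol. Then comes a barrier in electronic energy above the separated molecules at M06-2X/6-311+G(d,p)//B3LYP-D3(BJ)/def2-SVP in the gas phase that comes to 5.0 kcal/mol. The remaining level yields a barrier in electronic energy above the separated molecules at ωB97X-D/def2-SVP//B3LYP-D3(BJ)/def2-SVP in the gas phase that comes to 5.4 kcal/mol.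

And the reaction energy? At the geometry's own level the calculation finds a -62.1 kcal/mol reaction energy in electronic energy between the separate, relaxed molecules of the two sides at B3LYP-D3(BJ)/def2-SVP in the gas phase. One of the single points supplies a -67.4 kcal/mol reaction energy in electronic energy between the separate, relaxed molecules of the two sides at M06-2X/6-311+G(d,p)//B3LYP-D3(BJ)/def2-SVP in the gas phase.

Now the shifts, in the same order of levels. On the dispersion term, at B3LYP-D3(BJ)/def2-SVP, in electronic energy, the D3(BJ) dispersion term lowers the barrier, counted from the separated molecules, by 7.1 kcal/mol. In electronic energy in the gas phase, the change from B3LYP-D3(BJ)/def2-SVP to M06-2X/6-31G(d)//B3LYP-D3(BJ)/def2-SVP raises the barrier, counted from the separated molecules, by 1.5 kcal/mol. In electronic energy in the gas phase, the change from B3LYP-D3(BJ)/def2-SVP to M06-2X/6-311+G(d,p)//B3LYP-D3(BJ)/def2-SVP raises the barrier, counted from the separated molecules, by 2.0 kcal/mol. In electronic energy in the gas phase, the change from B3LYP-D3(BJ)/def2-SVP to ωB97X-D/def2-SVP//B3LYP-D3(BJ)/def2-SVP raises the barrier, counted from the separated molecules, by 2.5 kcal/mol.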